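`COC(=O)C[C:5]#[N+:7][S-:4].COC(=O)[CH:2]=[CH2:8]`

Let us start with what is on the board. One partner is a chain: an ester group, then a methylene carbon, then C5, which is triply bonded to N7, and N7 is joined to S4. N7 carries a formal positive charge and S4 a formal negative one. So the reacting atoms of this molecule are C5, N7 and S4, with the methylene carbon and its ester group sitting next to C5, and with nothing attached beyond S4. The other partner is smaller. An ester group sits directly on C2, C2 is double-bonded to C8, and C8 is a methylene end with two hydrogens. So one alkene carbon bears the ester group and the other bears only hydrogens.

Here is the whole step, with the reacting atoms labelled: `COC(=O)C[C:5]#[N+:7][S-:4].COC(=O)[CH:2]=[CH2:8]>>COC(=O)C[C:5]1=[N:7][S:4][CH2:8][C@H:2]1C(=O)OC`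

As drawn, from left to right, this step is a 1,3-dipolar cycloaddition of a nitrile sulfide to an alkene.

Now we read across the arrow. The product as drawn holds a five-membered ring. That ring runs C5, N7, S4, C8, C2 and back to C5. C5-C2 is a new bond and S4-C8 is a new bond. The link between C5 and N7 is drawn triple in the reactant and double in the product, and C2-C8 drops to a single bond. The formal charges on N7 and S4 are gone from the product as drawn. The ester group on C2 now stands on a ring carbon next to C5, and C5 keeps its methylene carbon and the other ester group.

That leaves us some open questions. Where along the path does the transition state lie, and how high is it? Do the two new bonds change together or one after the other? And what is the energy of the whole step?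

Unless something else is named, an energy here is an electronic energy at B3LYP-D3(BJ)/def2-SVP in the gas phase, and a barrier is counted from the complex of the two partners. Also, by bond order is meant the Wiberg bond order in the IAO basis.

We follow the two pairs of atoms that end up bonded, C5 with C2 and S4 with C8. 3% into the stretch of the path in which the bonds change, the electronic energy at B3LYP-D3(BJ)/def2-SVP in the gas phase stands at 3.0 kcal/mol above the complex of the two partners; C5-C2 is 2.76 Å long (bond order 0.04), S4-C8 is 2.87 Å long (0.11).

Now we look for the saddle point. The transition state comes at 39% of the stretch of the path in which the bonds change. Judged by how far the bond changes have come, the transition state is early. The climb to that transition state comes out as a barrier in electronic energy above the complex of the two partners at B3LYP-D3(BJ)/def2-SVP in the gas phase that comes to 8.0 kcal/mol. Beside it stands a barrier in electronic energy above the complex of the two partners at ωB97M-V/def2-TZVP//B3LYP-D3(BJ)/def2-SVP in the gas phase that comes to 9.9 kcal/mol.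

Next come the two new bonds, and how they change along the path. Along the path the bonds change in one stage. C5-C2 reaches half of its change at 56% of the stretch of the path in which the bonds change, and S4-C8 reaches half of its change at 52% of that stretch.

We return to the same two pairs of atoms, now on the other side of the saddle point. 96% into the stretch of the path in which the bonds change, the electronic energy at B3LYP-D3(BJ)/def2-SVP in the gas phase stands at 25.4 kcal/mol below the complex of the two partners; C5-C2 is 1.61 Å long (bond order 0.91), S4-C8 is 2.08 Å long (0.89). At 96% of that stretch the path is not yet at its end: the energy there lies 9.4 kcal/mol above the minimum at the product end of the path. The calculation gives a reaction energy in electronic energy between the minima at the two ends of the path at B3LYP-D3(BJ)/def2-SVP in the gas phase that comes to -34.8 kcal/mol. On the same geometries the more reliable ωB97M-V/def2-TZVP gives this step a reaction energy of -45.0 kcal/mol.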